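On seeing the two structures, the forecaster thought of a cycloaddition in which a three-atom unit adds across an alkene in one event. The forecaster pictured the two ends of that unit reaching for the two alkene carbons, and it reasoned that no intermediate would lie between the complex and the ring. The acetyl group on the diazo carbon was thought to draw electron density out of the three-atom unit, while the ethyl and methyl groups were expected to push density into the alkene. The forecaster argued that the alkene would act as the nucleophile, and it thought that the unsubstituted alkene carbon would seek the terminal nitrogen. The forecaster reasoned that the carbon-carbon contact should be the longer of the two, since the substituted alkene carbon was expected to become quaternary while the diazo carbon carries the acetyl group. The nitrogen-carbon contact was expected to be the more advanced one. For the s-trans arrangement the forecaster assumed that nothing would be relieved in the forming ring, so it expected a barrier somewhat above that of a diazoalkane adding to a plain alkene. With both contacts expected to be long, the forecaster judged that the transition state should lie early on the path.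

The structures as drawn fix the bookkeeping. In the labelled reaction `CC(=O)[CH:2]=[N+:3]=[N-:4].CC[C:1](C)=[CH2:5]>>CC[C@@:1]1(C)[C@@H:2](C(C)=O)[N:3]=[N:4][CH2:5]1`, partner A is `CC(=O)[CH:2]=[N+:3]=[N-:4]`, which bears C2, N3 and N4, and partner B is `[CH2:5]=[C:1](C)CC`, which bears C1 and C5. C2 bears the acetyl group and one hydrogen, C1 bears the ethyl and the methyl group, and C5 is the methylene end of the alkene. C2-C1 forms and N4-C5 forms, and the product `CC[C@:1]1(C)[CH2:5][N:4]=[N:3][C@@H:2]1C(C)=O` holds a ring of five atoms with a nitrogen-nitrogen double bond. C1-C5 drops to a single bond, and C2-N3 drops to a single bond.

The geometry of the saddle point comes next. The reacting atoms form a ring of five atoms there, with the acetyl carbonyl group s-trans to C2-N3, and the path has a single stage. The optimised structure has C2-C1 measuring 2.28 Å at the transition state, against C2-C1 measuring 1.57 Å at the product end of the path. The blind forecast of 2.45 Å for C2-C1 at the transition state came out 0.17 Å too long. The other contact is found as N4-C5 measuring 2.12 Å, against N4-C5 measuring 1.48 Å at the product end of the path. On this nitrogen-carbon distance, the blind forecast of 2.20 Å for N4-C5 at the transition state came out 0.08 Å too long, which counts as a hit.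

How far the electrons have moved is a separate question from the distances. Throughout, by bond order is meant the Wiberg bond order in the IAO basis, by charge the IAO charge, at B3LYP-D3(BJ)/def2-SVP. The saddle point carries a bond order of 0.34 for C2-C1 at the transition state and a bond order of 0.39 for N4-C5. Among the bonds of the starting molecules, the calculation finds a bond order of 1.49 for C1-C5, a bond order of 1.21 for C2-N3 and a bond order of 2.25 for N3-N4. In terms of progress, C2-C1 has covered 36% of the way to its product bond order, and N4-C5 has covered 39% of the way to its product bond order. On average the two forming bonds stand at 38% of their change in bond order. As to the place of the saddle point on the path, the blind forecast that the transition state would be early holds: this is an early transition state.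

The flow of charge between the molecules can be read in the same scheme: partner A has taken up 0.03 e of charge at the transition state, and partner B has given up 0.03 e of charge at the transition state. C2 carries -0.27 e on C2 at the reactant end of the path and -0.18 e on C2 at the transition state. C5 carries -0.33 e on C5 at the reactant end of the path and -0.30 e on C5 at the transition state.

What remains is the energy. By convention, energies are given in enthalpy at ωB97X-D/def2-TZVP//B3LYP-D3(BJ)/def2-SVP in the gas phase, unless something else is named, and a barrier is counted from the complex of the two partners. The ring closure comes with a reaction energy of -18.2 kcal/mol in enthalpy between the minima at the two ends of the path at ωB97X-D/def2-TZVP//B3LYP-D3(BJ)/def2-SVP in the gas phase. Across the methods used on the same geometries, the barrier in enthalpy above the complex of the two partners in the gas phase, always with the saddle point and the minima on both sides as optimised at B3LYP-D3(BJ)/def2-SVP, comes to 23.7 kcal/mol at B3LYP-D3(BJ)/def2-SVP, 22.2 kcal/mol at B3LYP-D3(BJ)/6-31G(d), 22.7 kcal/mol at PBE0-D3(BJ)/def2-SVP, 26.7 kcal/mol at ωB97X-D/6-311+G(d,p) and 28.7 kcal/mol at ωB97X-D/def2-TZVP. The blind forecast of 21.0 kcal/mol for the barrier in enthalpy above the complex of the two partners at ωB97X-D/def2-TZVP//B3LYP-D3(BJ)/def2-SVP in the gas phase came out 7.7 kcal/mol too low.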